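`CC(=O)/[CH:9]=[N+:7](\C)[CH2-:6].N#C/[CH:2]=[CH:8]\C#N`

Two bonds have to be made in this case, C9-C2 and C6-C8, and no bond has to break. C2-C8 and C9-N7 each drop to a single bond. The atoms that pair up can be read off the two partners as drawn. In `CC(=O)/[CH:9]=[N+:7](\C)[CH2-:6]`, N7 carries a formal positive charge and a methyl group, and it links C6 to C9. C6 is a methylene end with a formal negative charge, and C9 bears the acetyl group. In `N#C/[CH:2]=[CH:8]\C#N`, C2 and C8 are the two alkene carbons, and each of them bears a cyano group.

The drawn product, `CC(=O)[C@@H:9]1[N:7](C)[CH2:6][C@H:8](C#N)[C@@H:2]1C#N`, shows where these atoms end up. C9 keeps its acetyl group and is now bonded to C2. C6 is a ring methylene, bonded to N7 and to C8. The cyano groups stay on C2 and C8, and N7 keeps its methyl group. The product is a five-membered ring with one nitrogen in it, and it carries no formal charges. The path followed here passes through the endo transition state, with the acetyl carbonyl group s-cis to the reacting C9-N7 double bond.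

As drawn, from left to right, this step is a 1,3-dipolar cycloaddition of an azomethine ylide to an alkene.

Several things stay open. Where along the stretch in which the bonds change does the transition state lie, and how high does it stand? Does the path run in one stage or in more? Do C9-C2 and C6-C8 change together or one after the other?

What follows is electronic energy at B3LYP-D3(BJ)/def2-SVP in the gas phase wherever nothing else is named, with each barrier counted from the complex of the two partners. By bond order is meant the Wiberg bond order in the IAO basis.

The thing to look at along the path is the pair of distances between the atoms that are to be joined, C9 with C2 and C6 with C8, each with its bond order.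

At 25% of the stretch of the path in which the bonds change the electronic energy at B3LYP-D3(BJ)/def2-SVP in the gas phase is 1.7 kcal/mol above the complex of the two partners, with C9-C2 at 2.48 Å (bond order 0.23), C6-C8 at 2.31 Å (0.30).

Where, then, is the saddle point? The transition state comes at 27% of the stretch of the path in which the bonds change, and judged by how far the bond changes have come, the transition state is early. In the calculation, the climb comes out as a 1.7 kcal/mol barrier in electronic energy above the complex of the two partners at B3LYP-D3(BJ)/def2-SVP in the gas phase. Beside it stands a 1.5 kcal/mol barrier in electronic energy above the complex of the two partners at ωB97M-V/def2-TZVP//B3LYP-D3(BJ)/def2-SVP in the gas phase.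

And how many stages does the profile have? The path runs in one stage.

The two new bonds can now be taken one at a time. At what point of the stretch does each of them reach half of its change? C9-C2 reaches half of its change at 60% of the stretch of the path in which the bonds change, and C6-C8 reaches half of its change at 43% of that stretch.

The same pair of distances and bond orders is the thing to look at once more, at a second point on the path.

At 95% of the stretch of the path in which the bonds change the electronic energy at B3LYP-D3(BJ)/def2-SVP in the gas phase is 25.1 kcal/mol below the complex of the two partners, with C9-C2 at 1.77 Å (bond order 0.81), C6-C8 at 1.60 Å (0.91).

The point at 95% of that stretch is not the path's end: its energy stands 7.5 kcal/mol above the minimum at the product end of the path. The calculation gives a -32.6 kcal/mol reaction energy in electronic energy between the minima at the two ends of the path at B3LYP-D3(BJ)/def2-SVP in the gas phase. This step's reaction energy is better taken from ωB97M-V/def2-TZVP, which on the same geometries gives -45.6 kcal/mol.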